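What could the forecaster see? It saw the drawn structures, the two bonds that change, the level and the medium. It saw no energy and no length from the calculation. The reaction as drawn is `[Cl:4][c:2]1cccc(Nc2cc(Nc3ccc(Cl)cc3)ncn2)n1.c1cc[n-:8]c1>>c1c(ncnc1Nc1ccc(Cl)cc1)Nc1n[c:2](ccc1)-[n:8]1cccc1.[Cl-:4]`.

The drawing shows an attack of an anionic nucleophile on an aromatic carbon that carries a halogen. In the substrate, C2 carries Cl4 and stands next to the ring nitrogen of a six-membered ring. The pyrrolide offers its anionic nitrogen, N8. C2-N8 forms and C2-Cl4 breaks.

What can be reasoned from this alone? The forecaster reasoned that the nitrogen beside C2 would take up negative charge as the pyrrolide added. It thought the nitrogen on the far side of that ring would donate electrons into it. The forecaster assumed the pyrimidine on that nitrogen would soften the donation. The forecaster judged pyrrolide a rather weak nucleophile; it judged chloride a good leaving group in the gas phase. The forecaster pictured a transition state with C2-Cl4 noticeably stretched and C2-N8 clearly longer than a finished bond. The forecaster argued that whatever held the anion beside the substrate would be partly given up to reach C2. It reasoned that wider spreading of the charge would give some relief. The forecaster thought the weak nucleophile and the disturbed ring would still cost energy.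

What has to be known before any energy means anything? Its terms do. Numbers mean gas-phase free energy (298 K, 1 atm, Grimme's treatment of low modes), counted from the partners' complex. Both geometries and energies are those of OrbMol v2, a neural network potential.

How do the two sides of the drawn step compare? Computed for the whole step is a -40.8 kcal/mol reaction energy from start to end of the path, with the products still together as one complex. How high is the climb to the saddle point? The calculation finds a barrier that comes to 13.2 kcal/mol. The blind forecast of 22.0 kcal/mol for the barrier came out 8.8 kcal/mol too high. The start is one located arrangement of the partners, in one conformer, which need not be the lowest.

Now the geometry, and a word on the terms it needs. Charges and Wiberg bond orders are those of GFN2-xTB.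

What does the new bond look like at the transition state? The transition state carries a C2-N8 bond order of 0.41 in the transition structure. The product has C2-N8 measuring 1.40 Å at the path's end. The optimised transition state has a C2-N8 distance of 1.96 Å at the saddle. The forecast of 1.85 Å for C2-N8 was 0.11 Å too short.

The bond to chlorine raises the same question. The transition state carries a C2-Cl4 bond order of 0.89. The reactant has a C2-Cl4 distance of 1.74 Å at the path's reactant end. The optimised transition state shows C2-Cl4 of length 1.79 Å at the saddle point. The forecast of 2.15 Å for C2-Cl4 ended up 0.36 Å too long. The potential imitates ωB97M-V with def2-TZVPD. The energy of the saddle point was lowered by three tenths of a kcal/mol, to agree with DFT on related steps.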